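`CS[C:4](=[S:2])[O:3][CH2:5]/[CH:8]=[CH:1]/Oc1ccccc1`

This case comes down to a pair of bonds: you have to make S2-C1 and you have to break O3-C5, and you can find both in `CS[C:4](=[S:2])[O:3][CH2:5]/[CH:8]=[CH:1]/Oc1ccccc1>>CS[C:4]([S:2][C@@H:1](Oc1ccccc1)[CH:8]=[CH2:5])=[O:3]`. As drawn, from left to right, this step is a [3,3] rearrangement of an O-allylic thiono compound to the S-allylic thiolo compound, drawn as one step.

Read the labels with me. In the reactant, C4 is double-bonded to S2 and singly bonded to O3, and it also carries a methylthio group. O3 is joined to the methylene carbon C5, C5 is joined to C8, and C8 is double-bonded to C1, which bears the phenoxy group. Now turn to the product. There S2 is bonded to C1, C1 keeps its phenoxy group, and C8 is double-bonded to C5, which has become a methylene end. C4 now carries O3 as a carbonyl oxygen. Compare the two drawings and you can read off what goes with this: C4-O3 rises to a double bond, S2-C4 drops to a single bond, C5-C8 rises to a double bond, and C8-C1 drops to a single bond.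

You now have the atoms to watch, so let us walk the path. A word on the numbers: the setting, unless another is named: electronic energy, B3LYP-D3(BJ)/def2-SVP, the gas phase, with a barrier measured from the minimum at the reactant end of the path. Also, the bond orders are of Wiberg's kind, in the IAO basis.

Where does the transition state lie? The transition state is reached at 32% of the stretch of the path in which the bonds change. Keep your eye on S2-C1 and O3-C5 there: the point at 32% of the stretch of the path in which the bonds change has an electronic energy at B3LYP-D3(BJ)/def2-SVP in the gas phase of 21.5 kcal/mol above the minimum at the reactant end of the path, with 2.75 Å for S2-C1 (bond order 0.21), 2.04 Å for O3-C5 (0.30). How high is the climb? It comes out as a barrier of 21.5 kcal/mol at B3LYP-D3(BJ)/def2-SVP in the gas phase, in electronic energy, above the minimum at the reactant end of the path. Right beside it stands a barrier of 26.5 kcal/mol at ωB97M-V/def2-TZVP//B3LYP-D3(BJ)/def2-SVP in the gas phase, in electronic energy, above the minimum at the reactant end of the path.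

At this saddle point S2, C4, O3, C5, C8 and C1 form a ring of six atoms, and its shape is a boat.

How far have the two bonds got by then? At the transition state the two forming and breaking bonds stand, on average, at 44% of their change in bond order; under 40% counts as early and over 60% as late, so it is central; the per cent of the stretch measures something else, the place on the way. Which of the two has come further? At the transition state, O3-C5 is further along than S2-C1.

Now take the whole path. Do S2-C1 and O3-C5 change together, or one after the other? Along the path O3-C5 changes before S2-C1. And in numbers? O3-C5 reaches half of its change at 24% of the stretch of the path in which the bonds change, and S2-C1 reaches half of its change at 58% of that stretch. Note this as well: along the path the bonds change in one stage.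

Go on along the path and look again at S2-C1 and O3-C5: the point at 75% of the stretch of the path in which the bonds change has an electronic energy at B3LYP-D3(BJ)/def2-SVP in the gas phase of 14.8 kcal/mol above the minimum at the reactant end of the path, with 2.30 Å for S2-C1 (bond order 0.62), 2.52 Å for O3-C5 (0.04).

The path goes on beyond the point at 75% of that stretch: the energy there is still 20.2 kcal/mol above the minimum at the product end of the path. The calculation gives a -5.4 kcal/mol reaction energy at B3LYP-D3(BJ)/def2-SVP in the gas phase, in electronic energy, between the minima at the two ends of the path.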